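`Clc1ccc([C:5]#[N+:7][S-:4])cc1.c1coc([CH:3]=[CH2:6])n1`

The bonds at stake, C5-C3, S4-C6, C5-N7 and C3-C6, carry their labels in the reaction as drawn, `Clc1ccc([C:5]#[N+:7][S-:4])cc1.c1coc([CH:3]=[CH2:6])n1>>Clc1ccc([C:5]2=[N:7][S:4][CH2:6][C@@H:3]2c2ncco2)cc1`. As drawn, from left to right, this step is a 1,3-dipolar cycloaddition of a nitrile sulfide to an alkene. The nitrile sulfide `[S-:4][N+:7]#[C:5]c1ccc(Cl)cc1` has a reacting chain of three atoms, C5, N7 and S4. A triple bond joins C5 to N7, and a single bond joins N7 to S4. As drawn, N7 has a formal positive charge and S4 a formal negative charge. C5 bears a para-chlorophenyl group and no hydrogen, and the chlorine stands on the ring carbon opposite the one attached to C5. S4 bears nothing beyond its bond to N7. The alkene `[CH2:6]=[CH:3]c1ncco1` has its double bond between C3 and C6. C6 is a methylene end with two hydrogens and no other group. C3 bears one hydrogen and an oxazole ring, attached through the ring carbon that stands between the ring oxygen and the ring nitrogen.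

Two bonds form. C5-C3 forms between the aryl-bearing carbon of the nitrile sulfide and the oxazole-bearing carbon of the alkene. S4-C6 forms between the sulfur end and the methylene end. The two substituted carbons are thus joined to each other, and the sulfur goes to the carbon with two hydrogens. As drawn, no bond breaks outright. C5-N7 drops to a double bond, and C3-C6 drops to a single bond. The nitrogen-sulfur link stays single, and both formal charges are gone from the drawn product.

The product `Clc1ccc([C:5]2=[N:7][S:4][CH2:6][C@@H:3]2c2ncco2)cc1` contains a new five-membered ring. Going round it, the atoms are C5, N7, S4, C6 and C3, and the ring closes from C3 back to C5. In this product C5 still bears the para-chlorophenyl group, C6 is a methylene group attached to sulfur, and C3 bears its hydrogen and the oxazole ring. C3 is a stereocentre, drawn with one configuration.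

Counted from the complex of the two partners, the energies are electronic, at B3LYP-D3(BJ)/def2-SVP in the gas phase; how far a bond has come is measured by the share made of its change in Wiberg bond order from end to end of the path. 12.3 kcal/mol up to the saddle point, -30.6 kcal/mol from end to end of the path. The saddle point has C5-C3 at 2.31 Å (bond order 0.27) and S4-C6 at 2.54 Å (bond order 0.35). On the mean the two forming bonds have come 33% of their way at the saddle point; the 410 steps of its class computed alike show a median of 27%, eight of ten between 22% and 32%: this step lies at the upper edge of that span. Cut in two at their median reaction energy, -33.6 kcal/mol, these steps part so: the more downhill half has its saddle points at a median of 26%, the other half at 29%: in this class the bonds have come less far at the saddle points of the more downhill steps; this step is of the less downhill half. Three classes computed alike, in the order of their median reaction energies, each with that median and with the median of how far the bonds have come at its saddle points: this step's class, 410 steps: -33.6 kcal/mol, 27%; a hetero-Diels-Alder reaction of a heterodiene with an alkene, 165 steps: -29.0 kcal/mol, 35%; a retro-Diels-Alder loss of an alkyne from a 7-oxanorbornadiene to a furan, 90 steps: +11.2 kcal/mol, 60%. This step's reaction energy is better taken from ωB97M-V/def2-TZVP, which on the same geometries gives -42.1 kcal/mol. At ωB97M-V/def2-TZVP the median reaction energy for this step's class would be about -44 kcal/mol in place of -33.6 kcal/mol.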